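`O=[c:8]1[o:9][c:2](-c2cccc(-c3cc(F)cc(F)c3)c2)[n:5][s:1]1`

In the five-membered ring of the reactant, C2 bears an aryl group and C8 bears a carbonyl oxygen outside the ring, while O9, N5 and S1 carry no substituent: `O=[c:8]1[o:9][c:2](-c2cccc(-c3cc(F)cc(F)c3)c2)[n:5][s:1]1>>O=[C:8]=[O:9].Fc1cc(F)cc(-c2cccc([C:2]#[N+:5][S-:1])c2)c1`. The step drawn here, read from left to right, is a loss of carbon dioxide from a 1,3,4-oxathiazol-2-one to a nitrile sulfide. The ring runs from S1 through C8, O9, C2 and N5 and back to S1, so C8 stands between sulfur and oxygen, and C2 stands between oxygen and nitrogen. The aryl group on C2 is a phenyl ring that carries a second phenyl ring at a meta position. This outer ring has two fluorine atoms, each meta to the link between the two rings, and neither fluorine atom stands on or next to a reacting atom. Two ring bonds break: C2-O9, between the aryl-bearing carbon and the ring oxygen, and S1-C8, between sulfur and the carbonyl carbon. These two breaks divide the ring into a two-atom fragment, C8 and O9, and a three-atom fragment, C2, N5 and S1. In carbon dioxide, C8-O9 rises to a double bond, and C8 bears two doubly bonded oxygen atoms. In the nitrile sulfide, C2-N5 is drawn as a triple bond and C2 keeps the aryl group. N5 carries a formal positive charge, and S1, bonded to nitrogen alone, carries a formal negative charge. Geometries from B3LYP-D3(BJ)/def2-SVP; on them electronic energies in the gas phase, barriers from the reactant at its lowest located minimum. 40.8 kcal/mol at M06-2X/def2-TZVP, 41.8 kcal/mol at ωB97M-V/def2-TZVP: this step's barrier moves by +1.0 kcal/mol between the two. The 170 steps of its class computed alike show +1.1 kcal/mol in the median for that change, eight of ten between +0.7 kcal/mol and +1.2 kcal/mol: this step lies inside that span. The barrier at M06-2X/def2-TZVP with the class's median added came within 0.4 kcal/mol of the barrier at ωB97M-V/def2-TZVP in eight of ten or more of these steps: allow for as much on a next step of the class. For this step too the sum came within the allowance: 41.9 kcal/mol, 0.1 kcal/mol from its barrier at ωB97M-V/def2-TZVP; with nothing added the two barriers lie 1.0 kcal/mol apart; this step is itself among the 170 steps counted.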